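I have the step in front of me: `COC(=O)[c:3]1o[cH:6][cH:5][cH:7]1.FC[CH:4]=[O:1]>>COC(=O)[C@@:3]12O[C@@H:6]([CH:5]=[CH:7]1)[O:1][C@@H:4]2CF`.

Two bonds have to be made: C3-C4 and C6-O1. No bond is cut outright in the drawing. Double bonds shift instead. C3-C7 drops to a single bond. C5-C6 drops to a single bond. C4-O1 drops to a single bond. C7-C5 rises to a double bond.

Now I place the atoms. C3 carries the ester group and is bonded to the ring oxygen. C6 is the other carbon bonded to that oxygen. C7 and C5 are the two ring carbons that link C3 to C6. C4 is the aldehyde carbon, with the fluoromethyl group on it, and O1 is its oxygen. So the aldehyde spans C3 and C6 across the five-membered ring. C3 ends up bonded to the ring oxygen, C7, C4 and the ester carbon. C6 ends up bonded to the ring oxygen, C5, O1 and one hydrogen.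

The step drawn here, read from left to right, is a hetero-Diels-Alder reaction of a diene with a heterodienophile.

Next I fix what the structures rest on. The saddle point and the minima on both sides were optimised at B3LYP-D3(BJ)/def2-SVP in the gas phase. At the saddle point the reacting atoms form a ring of six atoms, and its shape is exo. Every other level here is a single point on those structures. My questions are plain. How high is the barrier? What is the reaction energy? How far do the numbers differ from level to level?

The setting, unless another is named: electronic energy, B3LYP-D3(BJ)/def2-SVP, the gas phase, with a barrier measured from the separated molecules.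

The calculation gives a barrier that comes to 19.4 kcal/mol in electronic energy above the separated molecules at B3LYP-D3(BJ)/def2-SVP in the gas phase. For the two sides I write down a 4.4 kcal/mol reaction energy in electronic energy between the separate, relaxed molecules of the two sides at B3LYP-D3(BJ)/def2-SVP in the gas phase. Those two numbers are my reference.

I take B3LYP-D3(BJ)/def2-TZVP next. The single point delivers a barrier that comes to 25.4 kcal/mol in electronic energy above the separated molecules at B3LYP-D3(BJ)/def2-TZVP//B3LYP-D3(BJ)/def2-SVP in the gas phase. Between the two sides I note an 11.1 kcal/mol reaction energy in electronic energy between the separate, relaxed molecules of the two sides at B3LYP-D3(BJ)/def2-TZVP//B3LYP-D3(BJ)/def2-SVP in the gas phase. With B3LYP-D3(BJ)/def2-SVP as the reference, B3LYP-D3(BJ)/def2-TZVP//B3LYP-D3(BJ)/def2-SVP gives a barrier, counted from the separated molecules, that is 6.0 kcal/mol higher, in electronic energy in the gas phase.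

Now I move on to the other functional, and to ωB97X-D/6-311+G(d,p). How high is the saddle point there? I get a barrier that comes to 24.0 kcal/mol in electronic energy above the separated molecules at ωB97X-D/6-311+G(d,p)//B3LYP-D3(BJ)/def2-SVP in the gas phase. The two sides stand at a 4.4 kcal/mol reaction energy in electronic energy between the separate, relaxed molecules of the two sides at ωB97X-D/6-311+G(d,p)//B3LYP-D3(BJ)/def2-SVP in the gas phase. With B3LYP-D3(BJ)/def2-SVP as the reference, ωB97X-D/6-311+G(d,p)//B3LYP-D3(BJ)/def2-SVP gives a barrier, counted from the separated molecules, that is 4.6 kcal/mol higher, in electronic energy in the gas phase.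

One level remains: ωB97X-D/def2-TZVP. Its single point yields a barrier that comes to 25.9 kcal/mol in electronic energy above the separated molecules at ωB97X-D/def2-TZVP//B3LYP-D3(BJ)/def2-SVP in the gas phase. For the two sides I record a 6.0 kcal/mol reaction energy in electronic energy between the separate, relaxed molecules of the two sides at ωB97X-D/def2-TZVP//B3LYP-D3(BJ)/def2-SVP in the gas phase. With B3LYP-D3(BJ)/def2-SVP as the reference, ωB97X-D/def2-TZVP//B3LYP-D3(BJ)/def2-SVP gives a barrier, counted from the separated molecules, that is 6.5 kcal/mol higher, in electronic energy in the gas phase.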